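The bonds to be made in `Fc1ccc([C:8]#[N+:4][O-:1])cc1.CO[C:6]#[C:5]C>>CO[c:6]1[o:1][n:4][c:8](-c2ccc(F)cc2)[c:5]1C` are two, C8-C5 and O1-C6, and the drawing marks none as broken.

As drawn, from left to right, this step is a 1,3-dipolar cycloaddition of a nitrile oxide to an alkyne.

Which molecule brings which atoms? The nitrile oxide `[O-:1][N+:4]#[C:8]c1ccc(F)cc1` brings the chain of C8, N4 and O1. C8 is triply bonded to N4 and carries a phenyl ring with fluorine para to C8. N4 bears a formal positive charge, and O1, singly bonded to N4, bears a formal negative charge. The alkyne `C[C:5]#[C:6]OC` brings C5 and C6, triply bonded to each other.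

What sits at the two alkyne carbons? The two ends differ. C6 carries a methoxy group through its oxygen, and C5 carries a methyl group. Neither carbon has a hydrogen.

Which end of the alkyne meets which end of the chain? This step draws one of the two possible pairings. O1 bonds to the methoxy-bearing C6, and C8 bonds to the methyl-bearing C5.

What is new in the product `CO[c:6]1[o:1][n:4][c:8](-c2ccc(F)cc2)[c:5]1C`? It has a five-membered ring of O1, N4, C8, C5 and C6, an isoxazole, closed by C8-C5 and O1-C6. Written with alternating bonds, the ring has C8-N4 and C5-C6 as double bonds, both triple in the reactants, and the formal charges on N4 and O1 are gone. C6 now bears O1 and the methoxy group, C5 bears C8 and the methyl group, and C8 bears the fluorophenyl ring.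

Both barriers are electronic energies in the gas phase, counted from the complex of the two partners, on geometries from B3LYP-D3(BJ)/def2-SVP.

-3.0 kcal/mol: by so much this step's barrier moves from M06-2X/def2-TZVP, 24.3 kcal/mol, to ωB97M-V/def2-TZVP, 21.3 kcal/mol.

In its class 37 steps are computed alike, median move -2.2 kcal/mol; the middle eight tenths reach from -3.4 kcal/mol to -1.4 kcal/mol: this step lies inside that span.

For a next step computed alike, put the ωB97M-V/def2-TZVP barrier at the M06-2X/def2-TZVP barrier plus the class's median, allowance 1.2 kcal/mol: in eight of ten cases or more a counted step stayed within the allowance.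

The bare distance between this step's two barriers is 3.0 kcal/mol; counting the median in, the sum is 22.1 kcal/mol, the distance 0.8 kcal/mol: within the allowance.

This step is one of the 37 steps counted.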